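What can be claimed before any energy is in hand? Only what the drawing carries, and the drawing is this: `O=[N+]([O-])c1ccc([N:9]=[N+:1]=[N-:5])cc1.CC(=O)[C:7](C)=[CH2:3]>>CC(=O)[C@:7]1(C)[N:5]=[N:1][N:9](c2ccc([N+](=O)[O-])cc2)[CH2:3]1`. N9 bears a benzene ring, with a nitro group at the position across that ring from N9. C7 bears a methyl group and an acetyl group, whose carbonyl carbon is bonded directly to C7. C3 is a methylene end with no substituent. N1 sits between N9 and N5, and N5 ends the nitrogen chain. As drawn, from left to right, this step is a 1,3-dipolar cycloaddition of an azide to an alkene.

What has to change? Two bonds form, N9-C3 and N5-C7. C3-C7 drops to a single bond, and N9-N1 drops to a single bond. The product holds a ring of five atoms as drawn: C7, N5, N1, N9 and C3.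

Does the drawing say what this costs? It does not, and a saddle point has to be located. The saddle point and the minima on both sides were optimised at B3LYP-D3(BJ)/def2-SVP. At the saddle point the reacting atoms form a ring of five atoms, and the carbonyl group on C7 is s-cis, its oxygen on the same side of its bond to C7 as the double bond C3-C7. Every other level here is a single point on those optimised structures. Three questions stay open. How high is the barrier at the level that found the saddle point? What do the other levels give? How far does each stand from the first number?

Unless something else is named, an energy here is an electronic energy at B3LYP-D3(BJ)/def2-SVP in the gas phase and a barrier is counted from the separated molecules. The starting figure is a barrier that comes to 11.4 kcal/mol in electronic energy above the separated molecules at B3LYP-D3(BJ)/def2-SVP in the gas phase. The next level changes the basis set alone, and the calculation there yields a barrier that comes to 15.6 kcal/mol in electronic energy above the separated molecules at B3LYP-D3(BJ)/def2-TZVP//B3LYP-D3(BJ)/def2-SVP in the gas phase. A different functional with a different basis set gives a barrier that comes to 16.0 kcal/mol in electronic energy above the separated molecules at M06-2X/6-31G(d)//B3LYP-D3(BJ)/def2-SVP in the gas phase. A third pairing of functional and basis set gives a barrier that comes to 20.0 kcal/mol in electronic energy above the separated molecules at ωB97X-D/def2-TZVP//B3LYP-D3(BJ)/def2-SVP in the gas phase.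

What of the two ends of the path? The starting figure here is a -28.8 kcal/mol reaction energy in electronic energy between the separate, relaxed molecules of the two sides at B3LYP-D3(BJ)/def2-SVP in the gas phase. The level with the changed basis set brings a -21.9 kcal/mol reaction energy in electronic energy between the separate, relaxed molecules of the two sides at B3LYP-D3(BJ)/def2-TZVP//B3LYP-D3(BJ)/def2-SVP in the gas phase. Next stands a -34.8 kcal/mol reaction energy in electronic energy between the separate, relaxed molecules of the two sides at M06-2X/6-31G(d)//B3LYP-D3(BJ)/def2-SVP in the gas phase. The last single point yields a -28.7 kcal/mol reaction energy in electronic energy between the separate, relaxed molecules of the two sides at ωB97X-D/def2-TZVP//B3LYP-D3(BJ)/def2-SVP in the gas phase.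

Now the last question, how far each barrier stands from the starting figure, taken in the same order. In electronic energy in the gas phase, the change from B3LYP-D3(BJ)/def2-SVP to B3LYP-D3(BJ)/def2-TZVP//B3LYP-D3(BJ)/def2-SVP raises the barrier, counted from the separated molecules, by 4.2 kcal/mol. With the second single point, in electronic energy in the gas phase, the change from B3LYP-D3(BJ)/def2-SVP to M06-2X/6-31G(d)//B3LYP-D3(BJ)/def2-SVP raises the barrier, counted from the separated molecules, by 4.6 kcal/mol. With the third, in electronic energy in the gas phase, the change from B3LYP-D3(BJ)/def2-SVP to ωB97X-D/def2-TZVP//B3LYP-D3(BJ)/def2-SVP raises the barrier, counted from the separated molecules, by 8.6 kcal/mol.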